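`CO[C@:3]([O-:1])([C:5](C)=[O:6])[CH:2](C)C`

Look first at C3 in the drawing on the left. It carries a methoxy group, the charged oxygen O1, the isopropyl group through C2, and the acetyl group through C5. That acetyl carbon C5 bears a methyl group and the carbonyl oxygen O6. Here is the step you are reading today: `CO[C@:3]([O-:1])([C:5](C)=[O:6])[CH:2](C)C>>CO[C:3](=[O:1])[C@:5](C)([O-:6])[CH:2](C)C`.

The step drawn here, read from left to right, is a 1,2-shift of a carbon group in the alkoxide adduct of an aliphatic 1,2-diketone, the migration step of the benzilic ester rearrangement.

Which bonds must change? Compare the two sides of the arrow and you can name them yourself. C2-C5 forms and C3-C2 breaks. O1-C3 rises to a double bond, and C5-O6 drops to a single bond. On the right, C3 has become an ester carbon, while C5 now holds the methyl group, the isopropyl group and the charged oxygen O6.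

What should you expect from these structures alone? The forecaster reasoned that formation of the ester should be the main source of driving force. It reasoned that C2 should be a fairly good migrator. The acetyl carbonyl should be a good acceptor for the migrating carbon. The forecaster expected an exothermic step over a barrier typical of alkyl shifts toward a carbonyl.

Now to the calculation, and you need its terms before you see any figure: barriers are counted from the reactant at its lowest located minimum; unless something else is named they are given in electronic energy, in a conductor-like polarizable continuum model of water, at ωB97M-V/def2-TZVP//B3LYP-D3(BJ)/ma-def2-SVP (with p functions on hydrogen); the geometries were optimised in that medium too. How high is the climb? Your headline figure is a barrier in electronic energy above the reactant at its lowest located minimum at ωB97M-V/def2-TZVP//B3LYP-D3(BJ)/ma-def2-SVP (with p functions on hydrogen) in a conductor-like polarizable continuum model of water that comes to 23.7 kcal/mol. The blind forecast of 18.0 kcal/mol for the barrier in electronic energy above the reactant at its lowest located minimum at ωB97M-V/def2-TZVP//B3LYP-D3(BJ)/ma-def2-SVP (with p functions on hydrogen) in a conductor-like polarizable continuum model of water came out 5.7 kcal/mol too low.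

Where else could the count begin? A second starting point lies on the path itself, and from there you get a barrier in electronic energy above the minimum at the reactant end of the path at ωB97M-V/def2-TZVP//B3LYP-D3(BJ)/ma-def2-SVP (with p functions on hydrogen) in a conductor-like polarizable continuum model of water that comes to 23.7 kcal/mol.

What happens if you keep the geometries and change the method? Read these side by side: the barrier in electronic energy above the reactant at its lowest located minimum in a conductor-like polarizable continuum model of water, always with the saddle point and the minima on both sides as optimised at B3LYP-D3(BJ)/ma-def2-SVP (with p functions on hydrogen), comes to 19.0 kcal/mol at B3LYP-D3(BJ)/ma-def2-SVP (with p functions on hydrogen), 22.2 kcal/mol at M06-2X/def2-TZVP, 19.5 kcal/mol at PBE0-D3(BJ)/def2-TZVP, 22.4 kcal/mol at ωB97X-D/def2-TZVP and 23.7 kcal/mol at ωB97M-V/def2-TZVP.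

Now turn to the medium, using the three continuum models in turn. Going from the gas phase to a conductor-like polarizable continuum model of water at B3LYP-D3(BJ)/ma-def2-SVP (with p functions on hydrogen), both on the geometries optimised in a conductor-like polarizable continuum model of water, in electronic energy, raises the barrier, counted from the reactant at its lowest located minimum, by 2.0 kcal/mol. With the second model, going from the gas phase to a conductor-like polarizable continuum model of acetonitrile at B3LYP-D3(BJ)/ma-def2-SVP (with p functions on hydrogen), both on the geometries optimised in a conductor-like polarizable continuum model of water, in electronic energy, raises the barrier, counted from the reactant at its lowest located minimum, by 1.9 kcal/mol. With the third, going from the gas phase to a conductor-like polarizable continuum model of dichloromethane at B3LYP-D3(BJ)/ma-def2-SVP (with p functions on hydrogen), both on the geometries optimised in a conductor-like polarizable continuum model of water, in electronic energy, raises the barrier, counted from the reactant at its lowest located minimum, by 1.8 kcal/mol.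

Finally, where does the step lead? The calculation reaches a -6.1 kcal/mol reaction energy in electronic energy between the separate, relaxed molecules of the two sides at ωB97M-V/def2-TZVP//B3LYP-D3(BJ)/ma-def2-SVP (with p functions on hydrogen) in a conductor-like polarizable continuum model of water. For the overall balance, the blind forecast of -15.0 kcal/mol for the reaction energy in electronic energy between the separate, relaxed molecules of the two sides at ωB97M-V/def2-TZVP//B3LYP-D3(BJ)/ma-def2-SVP (with p functions on hydrogen) in a conductor-like polarizable continuum model of water came out 8.9 kcal/mol too low. The path itself ends with a -4.8 kcal/mol reaction energy in electronic energy between the minima at the two ends of the path at ωB97M-V/def2-TZVP//B3LYP-D3(BJ)/ma-def2-SVP (with p functions on hydrogen) in a conductor-like polarizable continuum model of water. The geometry's own method has a -5.0 kcal/mol reaction energy in electronic energy between the minima at the two ends of the path at B3LYP-D3(BJ)/ma-def2-SVP (with p functions on hydrogen) in a conductor-like polarizable continuum model of water.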